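How high is the barrier when a rhodium centre takes a hydrogen off an aromatic ring? The step, from outset to finish, is `[Rh+2:4]<-1<-2<-3<-4(<-[n:2]5c(-c6cc(cc([cH:1]6)OC)OC)ccc6ccc(nc65)C)([O:6]C(=[O:3])C)<-[c]5([c]1([c]4([c]3([c-]52C)C)C)C)C>>[Rh+2:4]<-1<-2<-3<-45(<-[O:6]=C([OH:3])C)(<-[c]6([c]1(C)[c]4(C)[c]3([c-]26C)C)C)<-[n:2]1c(ccc2ccc(nc12)C)-c1[c:1]5c(OC)cc(OC)c1`. In kind, the step is a metalation of an aromatic carbon by rhodium, with the proton passed to a bound carboxylate. At the start Rh4 holds pentamethylcyclopentadienyl and acetate. Nitrogen N2 of the naphthyridine also sits on the metal, acetate is attached through O6, and O3 stands free. At the start C1 is within reach of Rh4, a contact that is not drawn. As drawn, Rh4-C1 and H1-O3 form, and C1-H1 breaks. A neural network potential named OrbMol v2 gave structures and energies. The complex is a singly charged cation, computed without a counterion.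

A blind forecast, given the drawing, the type of step and a note on the start but no number, judged the outset to be well advanced, with O3 able to reach H1 and C1 already leaning on Rh4, and it took what remained for a fairly small step within the coordination sphere. It reasoned that the cationic metal was electrophilic, that the electron-rich ring steadied it, and that the methoxy groups next to and para to C1 activated that carbon for an early, electrophilic approach to Rh4. Against this it weighed the crowding at the metal from the adjacent methoxy group and the naphthyridine, and the twist the aryl ring had to make toward coplanarity with the heterocycle before the metallacycle could close. For the product it set a strong rhodium-aryl bond and a chelate against the lost carboxylate-metal bond, with neutral acid left on the metal through O6, and it thought these terms nearly cancelled. A possible hydrogen bond from H1 to the other naphthyridine nitrogen or to nearby electron density tipped the balance slightly downhill in the gas phase. At the transition state it placed the metal-carbon bond almost formed, with that bonding ahead of the proton transfer, and C1-H1 substantially stretched, H1 well on its way to O3.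

Opening the carboxylate chelate comes before this step and is not in the barrier. OrbMol v2 imitates ωB97M-V/def2-TZVPD; a small network taught at this level on like steps corrected the electronic energies. Electronic energies include no zero-point energy, while a hydrogen moves in this step. Barriers start from the starting form, in gas-phase electronic energy. The calculation gives a climb of 7.2 kcal/mol to the saddle point. The barrier is that of a single starting conformer. The guess for the barrier, 10.0 kcal/mol, proved 2.8 kcal/mol too high. Counted from the start, the final form is 5.2 kcal/mol lower. The final form faces a barrier that comes to 12.4 kcal/mol for the way back. The guess of -3.0 kcal/mol for end minus start turned out 2.2 kcal/mol too high. Rh4-C1 is 2.17 Å at the top, against 2.45 Å at the outset and 2.04 Å at the finish. The guess of 2.18 Å for Rh4-C1 in the transition structure turned out 0.01 Å too long. C1-H1 is 1.09 Å at the outset and 1.31 Å at the top. For C1-H1 at the saddle the guess was 1.35 Å, 0.04 Å too long. At the top H1-O3 is 1.31 Å, at the finish 0.99 Å. The angle C1-H1-O3 measures 175° at the top. Rh4-O6 stands at 2.11 Å at the top, against 2.06 Å at the outset and 2.17 Å at the finish. The angle N2-Rh4-C1 is 76° at the top and 78° at the finish. The angle O6-Rh4-C1 is 96° at the top. Just this one step of the cycle was calculated.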